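Let us read the bonds that change straight off the drawing: `C[C:4](=[C:9]=[O:2])[C:7](C)(O)[CH:5]=O>>C/[C:4]([C:9](=[O:2])[CH:5]=O)=[C:7](/C)O`. We have a methyl-substituted ketene whose neighbouring carbon is quaternary and carries a methyl group, a hydroxyl group and a formyl group. The formyl group migrates to the ketene carbonyl carbon: C9-C5 forms and C7-C5 breaks, and the product is an enol joined to a keto aldehyde.

In the order reactant end of the path, transition state, product end, the bonds that change have these Wiberg orders (IAO basis, at B3LYP-D3(BJ)/def2-SVP): C9-C5 0.02, 0.59, 0.93; C7-C5 0.93, 0.56, 0.00; C7-C4 0.91, 1.07, 1.59; C9-C4 1.67, 1.11, 1.11; C9-O2 2.04, 1.97, 1.74.

C5 is the formyl carbon, C9 the central carbon of the ketene and C7 the carbon that bears the hydroxyl group, and among the bonds that form or break the one furthest along at the transition state is C9-C5, which forms, at 63% of its change in bond order; the one least far along is C7-C5, which breaks, at 39%. Over the bonds that form or break (C9-C5 and C7-C5), and not over those that only change their order, the synchronicity at the transition state comes to 0.77; at 1 all of them would have gone through the same share of their change in bond order.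

In e, and once more in the order reactant end of the path, transition state, product end, the labelled atoms bear these IAO charges, at B3LYP-D3(BJ)/def2-SVP: C5 0.25, 0.15, 0.22; C7 0.21, 0.22, 0.28; C4 -0.21, -0.02, -0.14; C9 0.41, 0.35, 0.29; O2 -0.28, -0.30, -0.41.

C4 is the methyl-bearing carbon of the ketene, which sits between C9 and C7 in the four-membered ring of the transition state, and of the three places it is at the transition state that C4 is most positive: by 0.19 e against the reactant end of the path, by 0.12 e against the product end. Taken together, the labelled atoms bear less charge, whatever its sign, at the transition state than at either end of the path. The Wiberg orders of an atom's own changing bonds, summed at the reactant end of the path, then at the transition state, then at the product end: C4 (C7-C4 and C9-C4): 2.58, 2.18, 2.70, with its lowest value at the transition state. Of every 100 labelled carbon and hydrogen atoms, in the steps computed for this set as this one was, that have two or more changing bonds and are more positive at the transition state than at either end of the path, the sum of these bonds' orders is lowest at the transition state, by 0.10 or more against both ends, in 84, neither lowest nor highest by that much in 15, and highest in 1; C4 is one of the 84 with the lowest sum at the transition state.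

For the migration of the formyl group from C7 to C9 the calculation gives a 57.7 kcal/mol barrier in electronic energy above the minimum at the reactant end of the path at ωB97M-V/def2-TZVP//B3LYP-D3(BJ)/def2-SVP in the gas phase.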